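Which bonds have to be made and broken in `C[N-:5][N+:6]#[C:2]C(F)(F)F.c1coc([CH:7]=[O:9])n1>>C[N:5]1[N:6]=[C:2](C(F)(F)F)[O:9][C@@H:7]1c1ncco1`, and what are the molecules on each side?

Two bonds have to form, C2-O9 and N5-C7. None has to break outright. The step drawn here, read from left to right, is a 1,3-dipolar cycloaddition of a nitrile imine to a carbonyl group.

Take the left side one molecule at a time. The nitrile imine, `C[N-:5][N+:6]#[C:2]C(F)(F)F`, is a chain of three atoms, N5, N6 and C2, with a methyl group on N5 and a trifluoromethyl group on C2. N5 carries a formal negative charge and N6 a formal positive charge, and N6 is joined to C2 by a triple bond as drawn. Its partner, `[O:9]=[CH:7]c1ncco1`, is an aldehyde: C7 bears one hydrogen and a double bond to O9. The third substituent on C7 is an oxazole ring. That ring is five-membered and is attached through the carbon between its oxygen and its nitrogen.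

On the right stands one molecule, `C[N:5]1[N:6]=[C:2](C(F)(F)F)[O:9][C@@H:7]1c1ncco1`, with a new five-membered ring of two nitrogens, two carbons and one oxygen. C2-O9 joins the carbon end of the chain to the aldehyde oxygen, and N5-C7 joins the nitrogen end to the aldehyde carbon. C2-N6 is drawn as a double bond on this side, and O9-C7 drops to a single bond. N5 and N6 carry formal charges on the left side alone. C7 now has four different neighbours, namely hydrogen, O9, N5 and the oxazole ring, and it is drawn as a stereocentre of one configuration.

The two levels differ in how the energy is computed, not in the structures: the geometries are those of B3LYP-D3(BJ)/def2-SVP; by reaction energy is meant the difference between the separate, relaxed molecules of the two sides; the comparison is of electronic energies in the gas phase. At B3LYP/def2-SVP this step's reaction energy is -45.4 kcal/mol; at B3LYP-D3(BJ)/def2-SVP it is -51.0 kcal/mol; that is a shift of -5.6 kcal/mol. For this class (67 counted steps), the shift has its median at -6.0 kcal/mol; -8.0 kcal/mol to -4.3 kcal/mol holds eight of ten; this step is among those counted and lies inside that span. For a further step of this class, take 6.0 kcal/mol off the value at B3LYP/def2-SVP, and the result estimates that step's reaction energy at B3LYP-D3(BJ)/def2-SVP, with a margin of 2.0 kcal/mol, as far as that span reaches from the median; that margin is on the change of level alone. This step by the rule: -45.4 kcal/mol less 6.0 kcal/mol comes to -51.4 kcal/mol; the calculation at B3LYP-D3(BJ)/def2-SVP has -51.0 kcal/mol; the two values lie 0.4 kcal/mol apart, inside the margin.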